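`CCc1cc(C#N)c(C(F)(F)F)c[c:8]1[NH:4][C:1](=[O:2])[C@@:3]1([CH3:7])CC(C(F)(F)F)=N[NH:5]1`

The carbonyl carbon C1 holds O2 and the quaternary carbon C3, while its partner N4 holds H4 and the ring carbon C8. C3 also bears the methyl carbon C7 and sits in a five-membered ring through N5, with a neighbouring ring nitrogen and a trifluoromethyl group further round. The benzene ring at C8 has an ethyl group on an adjacent carbon, along with a nitrile and a trifluoromethyl group.

`CCc1cc(C#N)c(C(F)(F)F)c[c:8]1[NH:4][C:1](=[O:2])[C@@:3]1([CH3:7])CC(C(F)(F)F)=N[NH:5]1`

The moving part is the bond C1-N4. The motion is a turn around the bond from carbon to nitrogen in an N-aryl amide. C8 and H4 trade places: C8 is on the side of O2 at the outset, H4 at the finish. OrbMol v2 (a neural network potential) produced both energies and geometries.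

The forecaster took the starting form for the customary secondary amide arrangement, with the aryl ring on the oxygen side and H4 turned toward the crowded carbon C3, where the small hydrogen could also make a weak contact with N5. The end form, it reasoned, would press the ring and its ortho ethyl group against C3 and its methyl group, forcing the ring out of the amide plane at some cost in conjugation. Poorer dipole alignment, the lost contact and a supposed weak electrostatic repulsion between H4 and O2 (a mistake, since their opposite partial charges attract) were added to that penalty, and the end form was placed uphill of the start. The barrier was traced to breaking the overlap between the lone pair on N4 and the carbonyl, a cost that a plain secondary amide in the gas phase would pay in full. Here the electron-poor aryl ring competed for that lone pair and weakened the amide resonance, while crowding at C3 strained the start and eased on twisting. The lost contact and the steric passage pulled the other way, and the forecaster settled somewhat below the plain amide value. At the transition state it pictured a pyramidal N4 and a C1-N4 bond stretched to about single-bond length.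

The potential approximates ωB97M-V/def2-TZVPD. The energies follow one path from the outset over the top to the finish. Values are gas-phase electronic energy, counted from the starting minimum. The step opens with a climb of 18.5 kcal/mol to the saddle point. One starting conformer underlies the barrier. The guess of 16.5 kcal/mol for the barrier lay 2.0 kcal/mol too low. The step ends 7.5 kcal/mol above its start; on end minus start the forecaster said 4.8 kcal/mol, which is 2.7 kcal/mol too low. The profile also contains a return barrier of 11.0 kcal/mol.

The geometry follows the same points. At the outset C1-N4 is 1.36 Å, at the top 1.45 Å, at the finish 1.37 Å; the guess for the axis at the transition state, 1.44 Å, ended up 0.01 Å too short. The torsion angle O2-C1-N4-H4 passes from about 180° through 67° at the top to about 5°. The torsion angle O2-C1-N4-C8 reads -63° at the top, against about -5° at the outset and about 175° at the finish. At the top C8 and H4 straddle the carbonyl plane and lean toward O2. The sum of the three bond angles at N4 reads about 340° at the top, against 360° at the outset and 359° at the finish. The distance H4···N5 is 2.1 Å at the outset, 3.7 Å at the top and 3.9 Å at the finish. The motion also reaches the neighbouring bonds. C8-N4 turns as well on the way. C1-C3 turns as well on the way, and at the top the torsion N4-C1-C3-C7 comes to 70°; it is about 145° at the outset and about 155° at the finish. At the top C1-C3 comes to 1.52 Å; it is 1.53 Å at the outset and 1.53 Å at the finish. Just one of the two ways over the top was calculated.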